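Exam question: follow the reaction `c1ccc([N+:3](=[CH2:1])[O-:9])cc1.C/[CH:8]=[CH:2]\C(F)(F)F>>C[C@@H:8]1[O:9][N:3](c2ccccc2)[CH2:1][C@@H:2]1C(F)(F)F` along its path from the reactant end to the product end, and state where its transition state lies and how high its barrier stands.

At the transition state the reacting atoms form a ring of five atoms: C1, N3, O9, C8 and C2. Three of them come from the nitrone `c1ccc([N+:3](=[CH2:1])[O-:9])cc1`: the methylene carbon C1, the nitrogen N3, which also carries the phenyl ring, and the oxygen O9. C1 is joined to N3 by a double bond. The other two atoms come from the alkene `C/[CH:8]=[CH:2]\C(F)(F)F`: C8, which carries the methyl group, and C2, which carries the trifluoromethyl group; C2 and C8 are joined by a double bond. Reading round the ring, C1 is bonded to N3, N3 to O9, and C2 to C8, and the gaps between C1 and C2 and between O9 and C8 are where the new bonds must close.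

As drawn, from left to right, this step is a 1,3-dipolar cycloaddition of a nitrone to an alkene.

Two bonds form in this step: C1-C2 joins the methylene carbon to the carbon bearing the trifluoromethyl group, and O9-C8 joins the oxygen to the carbon bearing the methyl group. C1-N3 drops to a single bond, and C2-C8 drops to a single bond. The product as drawn, `C[C@@H:8]1[O:9][N:3](c2ccccc2)[CH2:1][C@@H:2]1C(F)(F)F`, is a ring of five atoms with one oxygen, one nitrogen and three carbons. In that ring the phenyl ring stands on N3, the methyl group on C8 and the trifluoromethyl group on C2.

From here on the path is followed in the calculation. Energies are given in electronic energy at B3LYP-D3(BJ)/def2-SVP in the gas phase and a barrier is counted from the complex of the two partners, unless something else is named. The transition state computed for this step is the endo one; the exo one lies lower in energy. Throughout, the charges are IAO charges and the bond orders are of Wiberg's kind, in the IAO basis.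

The atoms to look at are C1 and C2, which share one new bond, and O9 and C8, which share the other. In the calculation, 4% into the stretch of the path in which the bonds change, the electronic energy at B3LYP-D3(BJ)/def2-SVP in the gas phase stands at 2.5 kcal/mol above the complex of the two partners; C1-C2 is 2.70 Å long (bond order 0.07), O9-C8 is 2.52 Å long (0.08).

Where does the transition state lie on this path? The transition state lies at 46% of the stretch of the path in which the bonds change.

How high is the barrier? The calculation gives a barrier of 8.1 kcal/mol in electronic energy above the complex of the two partners at B3LYP-D3(BJ)/def2-SVP in the gas phase. Beside it stands a barrier of 12.4 kcal/mol in electronic energy above the complex of the two partners at ωB97M-V/def2-TZVP//B3LYP-D3(BJ)/def2-SVP in the gas phase.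

Is this transition state early or late? Early or late is judged here by the bond orders: on average the two forming bonds have come 34% of their way at the transition state (early under 40%, late over 60%), which makes it early; the place on the way, in per cent of the stretch, is a second measure.

Then C1-C2 and O9-C8 are the bonds to look at again. Along the computed path, 73% into the stretch of the path in which the bonds change, the electronic energy at B3LYP-D3(BJ)/def2-SVP in the gas phase stands at 1.7 kcal/mol below the complex of the two partners; C1-C2 is 1.88 Å long (bond order 0.74), O9-C8 is 1.86 Å long (0.64).

At 73% of that stretch the path is not yet at its end: the energy there lies 28.1 kcal/mol above the minimum at the product end of the path. The step has a reaction energy that comes to -29.8 kcal/mol in electronic energy between the minima at the two ends of the path at B3LYP-D3(BJ)/def2-SVP in the gas phase.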